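Look at the step on the board the way somebody does who has only the structures in front of them: `C[Si](C)(C)[CH:6]=[C:5]=O.CC(C)[CH:3]=[O:2]>>CC(C)[C@H:3]1[C@H:6]([Si](C)(C)C)[C:5](=O)[O:2]1`. What came to the forecaster's mind on seeing them? The forecaster reasoned that C5 would be the electrophilic site and that the oxygen O2 would attack it.

As drawn, from left to right, this step is a [2+2] cycloaddition of a ketene with a carbonyl compound to a beta-lactone.

Partner A is `C[Si](C)(C)[CH:6]=[C:5]=O`, which bears C5 and C6, and partner B is `CC(C)[CH:3]=[O:2]`, which bears O2 and C3.

Now read the drawing with me. C6 carries the trimethylsilyl group and is double-bonded to C5. C5 is also double-bonded to its own oxygen. C3 carries the isopropyl group and is double-bonded to O2. The product is drawn with a four-membered ring. Two bonds form, C6-C3 and C5-O2. C6-C5 drops to a single bond, and C3-O2 drops to a single bond.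

What about the other end of the ketene? The forecaster thought that C6 would carry the nucleophilic character and would reach C3 only as the ring closes.

How high would you set the barrier from the structures alone? The forecaster judged that the trimethylsilyl group would make the ketene comparatively unreactive. It reasoned that no Lewis acid would be there to activate the aldehyde. The forecaster argued that bringing the two pi systems together and building up charge separation would cost energy before the ring closes. The forecaster then guessed a figure for that barrier.

And the geometry? The forecaster expected C5-O2 to be much of the way to a single bond at the transition state. It thought that C6-C3 would stay long. The forecaster concluded that with one bond largely formed and the other only partly formed the transition state would sit roughly midway along the path.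

Now put the structures aside and turn to the calculation. Energies are given in electronic energy at ωB97X-D/def2-TZVP//B3LYP-D3(BJ)/def2-SVP in the gas phase, unless something else is named, and a barrier is counted from the separated molecules. What shape does the path take? The path has a single stage. Its saddle point has a single imaginary frequency of 516i cm-1.

How high is the climb? With the saddle point and the minima on both sides kept as optimised at B3LYP-D3(BJ)/def2-SVP, the barrier in electronic energy above the separated molecules in the gas phase comes to 25.9 kcal/mol at B3LYP-D3(BJ)/def2-SVP, 31.1 kcal/mol at M06-2X/6-311+G(d,p), 31.4 kcal/mol at M06-2X/def2-TZVP, 29.6 kcal/mol at ωB97M-V/def2-TZVP and 31.3 kcal/mol at ωB97X-D/def2-TZVP. The blind forecast of 32.0 kcal/mol for the barrier in electronic energy above the separated molecules at ωB97X-D/def2-TZVP//B3LYP-D3(BJ)/def2-SVP in the gas phase was 0.7 kcal/mol too high, which counts as a hit.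

What does a surrounding medium do to that climb? Going from the gas phase to the SMD (solvation model based on density) continuum model of acetonitrile at B3LYP-D3(BJ)/def2-SVP, in electronic energy, moves the barrier, counted from the separated molecules, by 0.1 kcal/mol, which counts as about the same. You can try a second medium as well: going from the gas phase to the SMD (solvation model based on density) continuum model of toluene at B3LYP-D3(BJ)/def2-SVP, in electronic energy, moves the barrier, counted from the separated molecules, by 0.4 kcal/mol, which counts as about the same.

And the step as a whole? Here you are looking at a -26.3 kcal/mol reaction energy in electronic energy between the separate, relaxed molecules of the two sides at ωB97X-D/def2-TZVP//B3LYP-D3(BJ)/def2-SVP in the gas phase.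

Where do the frontier orbitals of the two partners stand? The gap from the HOMO of partner B to the LUMO of partner A at B3LYP-D3(BJ)/def2-SVP, 6.2 eV, is larger than the gap from the HOMO of partner A to the LUMO of partner B at B3LYP-D3(BJ)/def2-SVP, 5.7 eV.

Now go to the saddle point itself and take out your ruler. Start with the carbon-carbon bond: the optimised structure has C6-C3 measuring 2.27 Å at the transition state, beside C6-C3 measuring 1.54 Å at the product end of the path. The blind forecast of 2.35 Å for C6-C3 at the transition state was 0.08 Å too long, which counts as a hit.

Next, the carbon-oxygen bond in the ring: here you read C5-O2 measuring 1.75 Å, beside C5-O2 measuring 1.37 Å at the product end of the path. The blind forecast of 1.75 Å for C5-O2 at the transition state was exactly right, which counts as a hit.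

What does the motion across the saddle point look like? Of the stretching of the two forming bonds in the imaginary mode, C5-O2 makes up 73%.

How far have the bonds come? By bond order is meant the Wiberg bond order in the IAO basis, by charge the IAO charge, at B3LYP-D3(BJ)/def2-SVP. Take the charges atom by atom, and you find 0.43 e on C5 at the reactant end of the path and 0.47 e on C5 at the transition state. On the oxygen you have -0.38 e on O2 at the reactant end of the path and -0.41 e on O2 at the transition state. Now the bonds themselves: the bond order of C5-O2 at the transition state, 0.47, is larger than that of C6-C3, 0.34. The calculation also has C6-C5 with a bond order of 1.37 at the transition state and C3-O2 with a bond order of 1.38. Put these on a scale for yourself: C6-C3 has covered 35% of the way to its product bond order, and C5-O2 has covered 45% of the way to its product bond order. On average the two forming bonds stand at 40% of their change in bond order. The blind forecast that the transition state would be central does not hold: the saddle point is early.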